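The step under discussion is `C=C[N:3]=[N+:2]=[N-:9].CC(C)O[CH:4]=[C:8](C)C>>C=C[N:3]1[N:2]=[N:9][C@@H:4](OC(C)C)[C:8]1(C)C`. On the azide side, N3 carries a vinyl group, N9 is the terminal nitrogen and N2 stands between them. On the alkene side, C4 carries an isopropoxy group and one hydrogen, while C8 carries two methyl groups. The step drawn here, read from left to right, is a 1,3-dipolar cycloaddition of an azide to an alkene. In the drawn product, N3-C8 and N9-C4 are new bonds, and N3, N2, N9, C4 and C8 make up a five-membered ring. C8-C4 drops to a single bond, and N3-N2 drops to a single bond.

These structures leave several questions open. How high is the barrier of this step? From which point is it to be counted? How far does the number move when the method is changed and the geometries stay as they are? And how far does it move when a solvent is represented around the molecules?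

A common reference comes before any number: what follows is electronic energy at ωB97M-V/def2-TZVP on geometries from B3LYP-D3(BJ)/def2-SVP in the gas phase, with each barrier counted from the separated molecules, wherever nothing else is named. For the saddle point that joins the two molecules, the calculation gives a barrier that comes to 22.1 kcal/mol above the separated molecules, in electronic energy at ωB97M-V/def2-TZVP//B3LYP-D3(BJ)/def2-SVP in the gas phase.

The separated molecules are one possible zero. The two partners also form a complex, and that minimum at the reactant end of the path is a starting point of its own. Counted from it, the same saddle point carries a barrier that comes to 27.4 kcal/mol above the complex of the two partners, in electronic energy at ωB97M-V/def2-TZVP//B3LYP-D3(BJ)/def2-SVP in the gas phase. Counted from the complex of the two partners the barrier in electronic energy at B3LYP-D3(BJ)/def2-SVP in the gas phase is 7.5 kcal/mol higher than counted from the separated molecules. One caution: in a basis of this size each partner borrows the other's basis functions once the two are close, which lowers the complex and the transition state by a few kcal/mol against the separated molecules (basis-set superposition).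

The next question concerns the method, with the structures held fixed. Keeping the structures of the saddle point and of the minima on both sides as B3LYP-D3(BJ)/def2-SVP gave them, the barrier in electronic energy above the separated molecules in the gas phase is 14.6 kcal/mol at B3LYP-D3(BJ)/def2-SVP, 18.7 kcal/mol at B3LYP-D3(BJ)/def2-TZVP, 15.3 kcal/mol at PBE0-D3(BJ)/def2-SVP, 24.0 kcal/mol at ωB97X-D/def2-TZVP and 22.1 kcal/mol at ωB97M-V/def2-TZVP. Each of these values can also be set beside the one from the level that supplied the geometries. With the functional kept and the basis set changed, set against B3LYP-D3(BJ)/def2-SVP, B3LYP-D3(BJ)/def2-TZVP//B3LYP-D3(BJ)/def2-SVP raises the barrier, counted from the separated molecules, by 4.1 kcal/mol; both barriers are in electronic energy in the gas phase. With the basis set kept and the functional changed, set against B3LYP-D3(BJ)/def2-SVP, PBE0-D3(BJ)/def2-SVP//B3LYP-D3(BJ)/def2-SVP moves the barrier, counted from the separated molecules, by 0.7 kcal/mol: the two values count as about the same; both barriers are in electronic energy in the gas phase. With both changed, set against B3LYP-D3(BJ)/def2-SVP, ωB97X-D/def2-TZVP//B3LYP-D3(BJ)/def2-SVP raises the barrier, counted from the separated molecules, by 9.4 kcal/mol; both barriers are in electronic energy in the gas phase.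

Two solvents enter last, each under two continuum models. For the first solvent, going from the gas phase to a conductor-like polarizable continuum model of acetonitrile at B3LYP-D3(BJ)/def2-SVP, in electronic energy, moves the barrier, counted from the separated molecules, by 0.9 kcal/mol: the two values count as about the same. Its second model gives a parallel entry: going from the gas phase to the SMD (solvation model based on density) continuum model of acetonitrile at B3LYP-D3(BJ)/def2-SVP, in electronic energy, moves the barrier, counted from the separated molecules, by 0.7 kcal/mol: the two values count as about the same. For the other solvent, going from the gas phase to a conductor-like polarizable continuum model of toluene at B3LYP-D3(BJ)/def2-SVP, in electronic energy, moves the barrier, counted from the separated molecules, by 0.5 kcal/mol: the two values count as about the same. Its second model completes the set: going from the gas phase to the SMD (solvation model based on density) continuum model of toluene at B3LYP-D3(BJ)/def2-SVP, in electronic energy, moves the barrier, counted from the separated molecules, by 0.9 kcal/mol: the two values count as about the same.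

Where does the step lead? Its end point is the ring `C=CN1N=N[C@@H](OC(C)C)C1(C)C`. The step has a reaction energy of -20.0 kcal/mol between the minima at the two ends of the path, in electronic energy at B3LYP-D3(BJ)/def2-SVP in the gas phase. The path has a reaction energy of -25.8 kcal/mol between the minima at the two ends of the path, in electronic energy at ωB97M-V/def2-TZVP//B3LYP-D3(BJ)/def2-SVP in the gas phase.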